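Student: This rearrangement can pass through a boat or a chair. What actually separates the two?

Tutor: Both paths rearrange the same six atoms: at which points do their two transition states part company, and by how much in energy? Let us read the drawing slowly, atom by atom, before we touch any number. The reaction is `CO[C:6](=[CH2:1])[O:2][CH2:3][C:5](c1ccc([N+](=O)[O-])cc1)=[CH2:9]>>CO[C:6]([CH2:1][CH2:9][C:5](c1ccc([N+](=O)[O-])cc1)=[CH2:3])=[O:2]`.

On the left, C6 carries a methoxy group, is double-bonded to C1 and single-bonded to O2. O2 is bonded to C3, and C3 to C5. C5 is double-bonded to C9 and also bears the para-nitrophenyl ring. Walk along that chain and you count six atoms: C1, C6, O2, C3, C5 and C9. Its two ends are C1 and C9, and these are the atoms that join.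

So one bond forms, C1-C9, and one bond breaks, O2-C3. The double bonds shift around them: C6-O2 rises to a double bond, C3-C5 rises to a double bond, C1-C6 drops to a single bond, and C5-C9 drops to a single bond. In the product `[CH2:3]=[C:5]([CH2:9][CH2:1][C:6](=[O:2])OC)c1ccc([N+](=O)[O-])cc1`, C6 has become the carbon of the ester group, C1 is bonded to C9, and C5 holds the aromatic ring and the methylene end C3.

Both paths make and break exactly these bonds, and both arrive at this product. The fork lies in the shape of the transition state. At the saddle point of one path, the six atoms lie roughly as in the boat form of cyclohexane; at the saddle point of the other, roughly as in its chair form. That leaves us with plain questions. How far has each bond come at each transition state? How high is each barrier? And where do the two saddle points differ?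

We need one definition for the first question: by bond order is meant the Wiberg bond order in the IAO basis, at B3LYP-D3(BJ)/def2-SVP. Take the boat path and look at its two changing bonds: C1-C9 has covered 38% of the way to its product bond order at the boat transition state, and O2-C3 has covered 36% of the way to its product bond order. Now go to the chair path and look at the same pair: C1-C9 has covered 31% of the way to its product bond order at the chair transition state, and O2-C3 has covered 41% of the way to its product bond order.

Next come the energies, and here the convention matters: unless something else is named, barriers are counted from the reactant at its lowest located minimum and given in electronic energy, in the gas phase, at ωB97M-V/def2-TZVP//B3LYP-D3(BJ)/def2-SVP. How high are the two barriers? Going from the chair path to the boat path raises the barrier in electronic energy above the reactant at its lowest located minimum at ωB97M-V/def2-TZVP//B3LYP-D3(BJ)/def2-SVP in the gas phase by 4.3 kcal/mol, from 22.2 kcal/mol to 26.5 kcal/mol. For this fork, the chair path is favoured over the boat path, of the paths computed.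

What about the far end of each path, where both reach one product? The reaction energy in electronic energy between the reactant and the product, each at its lowest located minimum at ωB97M-V/def2-TZVP//B3LYP-D3(BJ)/def2-SVP in the gas phase on the chair path, -37.0 kcal/mol, and that on the boat path, -37.2 kcal/mol, are about the same.

Now let us set the saddle points side by side, one question at a time. Where does each transition state stand along its path? The transition state is early in both paths. How much bond change has happened on average? The mean share of their change in bond order that the two forming and breaking bonds have made at the chair transition state, 36%, and that at the boat transition state, 37%, are about the same. And the forming bond, taken alone? The share of its change in bond order that C1-C9 has made at the chair transition state, 31%, is smaller than that at the boat transition state, 38%. How evenly do the two bonds move on the boat path? At the boat transition state, C1-C9 and O2-C3 are about equally far along. How do the two paths compare in synchronicity? The synchronicity at the boat transition state, 0.97, is larger than that at the chair transition state, 0.86.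

Finally, look once again at the two barriers, this time beside the geometries themselves: the barrier in electronic energy above the reactant at its lowest located minimum at B3LYP-D3(BJ)/def2-SVP in the gas phase on the chair path, 18.2 kcal/mol, is lower than that on the boat path, 20.5 kcal/mol.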